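In `CCC[C:8]#[N+:3][S-:2].CCS[CH:5]=[CH2:6]>>CCC[C:8]1=[N:3][S:2][C@H:5](SCC)[CH2:6]1` the bonds to be made are C8-C6 and S2-C5, and the bonds that change order are C8-N3 and C6-C5. Nothing breaks outright. The step drawn here, read from left to right, is a 1,3-dipolar cycloaddition of a nitrile sulfide to an alkene.

What does the first molecule bring to the step? `CCC[C:8]#[N+:3][S-:2]` is a chain of three reacting atoms, C8, N3 and S2. C8 carries a propyl group and is drawn with a triple bond to N3. N3 bears a formal positive charge, and S2, at the end of the chain, bears a formal negative charge. C8 and S2 are the two ends that take up new bonds.

What does the second molecule bring? `CCS[CH:5]=[CH2:6]` is ethyl vinyl sulfide, with a double bond between C5 and C6. C6 is the methylene end and carries two hydrogens. C5 carries one hydrogen and the ethylthio group, whose sulfur is a separate atom from S2 and takes no part in the bonds that change.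

Which end meets which? The methylene end C6 meets C8, and C5, with its ethylthio group, meets S2.

What is new in the product? `CCC[C:8]1=[N:3][S:2][C@H:5](SCC)[CH2:6]1` holds a five-membered ring, and the formal charges of the first molecule are gone. C8-N3, drawn triple in the reactant, is drawn double in the ring, and C6-C5 drops to a single bond. C8 now bears the propyl group, N3 and C6. C5 now bears S2, C6, the ethylthio group and one hydrogen, and it is drawn as a stereocentre of one defined configuration.

Electronic energies in the gas phase, barriers from the complex of the two partners; both levels on geometries from B3LYP-D3(BJ)/def2-SVP. The two molecules first bind to a complex that lies 11.5 kcal/mol below them at B3LYP-D3(BJ)/def2-SVP; from the separated molecules the saddle point stands at 0.7 kcal/mol: the barriers here count from the complex, where the climb starts. The depth of the complex is no sharp number here: in a double-zeta basis close partners borrow each other's basis functions, and that lowers both the complex and the transition state by a few kcal/mol against the separated molecules.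

The barrier of this step: 12.2 kcal/mol at B3LYP-D3(BJ)/def2-SVP; 13.0 kcal/mol at B3LYP-D3(BJ)/def2-TZVP; the move, +0.8 kcal/mol. Among the 667 steps of its class computed alike the median move is +0.7 kcal/mol; between +0.1 kcal/mol and +1.1 kcal/mol lie eight of ten: this step lies inside that span. A next step of this class computed alike: its barrier at B3LYP-D3(BJ)/def2-SVP plus the class's median, give or take 0.6 kcal/mol, is what to expect at B3LYP-D3(BJ)/def2-TZVP: it held in eight of ten or more of these steps. This step's own sum, 12.9 kcal/mol, misses its barrier at B3LYP-D3(BJ)/def2-TZVP by 0.1 kcal/mol: within the allowance; without the median added the miss is 0.8 kcal/mol; this step is itself among the 667 steps counted.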